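Notes to self on the ring closure `CC[C:7]([CH:4]=[CH2:3])=[CH2:2].O=C[C:8](Cl)=[CH2:6]>>CC[C:7]1=[CH:4][CH2:3][CH2:6][C@@:8](Cl)(C=O)[CH2:2]1`. What the forecaster could see: the drawn structures, the bonds that change, the level and the medium. What it could not see: any number from the calculation. To fix the names, partner A is `[CH2:3]=[CH:4][C:7](=[CH2:2])CC`, which bears C2, C3, C4 and C7, and partner B is `[CH2:6]=[C:8](Cl)C=O`, which bears C6 and C8.

From the drawing alone: C3-C6 forms and C2-C8 forms, and the product has a six-membered ring. C3-C4 drops to a single bond, C7-C2 drops to a single bond, C6-C8 drops to a single bond, and C4-C7 rises to a double bond. C8 carries the chlorine and the formyl group, C6 is a plain methylene end. C7 carries the ethyl group, and C2 and C3 are the two methylene ends of partner A.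

Now the forecast. The forecaster reasoned that the chlorine and the formyl group on C8 polarise the alkene of partner B, so that its electron deficiency should sit at C6. It thought that the ethyl group on C7 pushes electron density toward C2 and, more weakly, toward C3. The forecaster argued that C3-C6 joins two open methylene carbons, so this contact should be the tighter of the two at the saddle point. For C2-C8 it reasoned that the carbon with chlorine and formyl is a harder place to bond to and that the orbital match would be weaker, so this distance should stay clearly longer. On the barrier, the forecaster assumed an electronic part kept down by the activated alkene, and it expected a large entropic cost for bringing two molecules together. It also expected some extra cost from having the quaternary carbon next to the ethyl-bearing carbon, a mistaken premise, since the methylene C2 lies between C8 and C7 in the product. With both new bonds still long and partner A only partly distorted, the forecaster judged that the transition state would lie early.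

Geometry comes next. The reacting atoms form a ring of six at the saddle point, endo and with the formyl group s-cis to the C6-C8 double bond, and the optimised structure has C3-C6 at 2.00 Å at the transition state. On that contact: the forecast of 2.12 Å for C3-C6 came out 0.12 Å too long, which counts as a hit. The other closing distance is found as C2-C8 at 2.67 Å. The forecast of 2.62 Å for C2-C8 came out 0.05 Å too short, which counts as a hit. The vibration along the path is a single imaginary frequency of 486i cm-1, and of the stretching of the two forming bonds in the imaginary mode, C3-C6 makes up 88%.

Then the height of the climb. One convention beforehand: unless something else is named, an energy here is a free energy (low modes after Grimme, 1 M) at ωB97M-V/def2-TZVP on geometries from B3LYP-D3(BJ)/def2-SVP in the gas phase, and a barrier is counted from the separated molecules. The calculation gives a barrier of 28.0 kcal/mol in free energy (low modes after Grimme, 1 M) above the separated molecules at ωB97M-V/def2-TZVP//B3LYP-D3(BJ)/def2-SVP in the gas phase. For the height, the blind forecast of 27.0 kcal/mol for the barrier in free energy (low modes after Grimme, 1 M) above the separated molecules at ωB97M-V/def2-TZVP//B3LYP-D3(BJ)/def2-SVP in the gas phase came out 1.0 kcal/mol too low, which counts as a hit. The whole step comes with a reaction energy in free energy (low modes after Grimme, 1 M) between the separate, relaxed molecules of the two sides at ωB97M-V/def2-TZVP//B3LYP-D3(BJ)/def2-SVP in the gas phase that comes to -32.3 kcal/mol.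

What remains is how far the bonding has come at the saddle point. A definition for later reading: by bond order is meant the Wiberg bond order in the IAO basis, by charge the IAO charge, at B3LYP-D3(BJ)/def2-SVP. In those terms C3-C6 stands at 50% of its change in bond order at the transition state, while C2-C8 stands at 17% of its change in bond order. Over the pair, the two forming bonds have made 33% of their change in bond order on average. As to where the saddle point sits on the path, the blind forecast that the transition state would be early holds: the saddle point is early.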